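`O=[C:9]1[CH2:5][CH2:4][N:8]1c1ccc(C(F)(F)F)cc1`

A: On N8 sits the aryl ring, with a trifluoromethyl group para to the nitrogen. On C9 sits the carbonyl oxygen. C5 is a methylene carbon bonded to C9, and C4 is a methylene carbon bonded to N8. The step as drawn is `O=[C:9]1[CH2:5][CH2:4][N:8]1c1ccc(C(F)(F)F)cc1>>O=[C:9]=[N:8]c1ccc(C(F)(F)F)cc1.[CH2:5]=[CH2:4]`.

B: What ring does the reactant contain?

A: A lactam ring of four atoms. Going round it, N8 is bonded to C9, C9 to C5, C5 to C4, and C4 back to N8.

B: Which of those ring bonds have to go to reach the right-hand side?

A: C5-C9 breaks, and C4-N8 breaks. These two bonds share no atom, so the ring falls into two pairs of atoms: C9 with N8, and C5 with C4.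

B: What becomes of the two ring bonds that remain?

A: C5-C4 rises to a double bond, and the two methylene carbons leave as ethene, `C=C`. N8-C9 rises to a double bond, and the other fragment is the aryl isocyanate `O=C=Nc1ccc(C(F)(F)F)cc1`.

B: Then C9 ends up with two double bonds, one to N8 and one to oxygen?

A: Yes, and the carbon-oxygen double bond is drawn the same on both sides. C4 and C5 keep their hydrogens, so no hydrogen has to move.

B: Does the aryl ring take any part in the bond changes?

A: Its bonds are drawn the same on both sides, and the trifluoromethyl group passes unchanged into the isocyanate. One molecule goes in and two come out.

B: How high is the pass between those two ends?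

A: Energies are electronic, at B3LYP-D3(BJ)/def2-SVP; the barrier is counted from the minimum at the reactant end of the path; each number in a solvent rests on single points at the gas-phase geometries and is set against the gas phase; 0.5 kcal/mol or less counts as about the same.

A: For the step from the lactam to the two fragments, the calculation finds a barrier of 58.2 kcal/mol in the gas phase.

B: With the conductor-like model, acetonitrile raises the barrier by 0.3 kcal/mol; toluene raises it by 0.1 kcal/mol: both count as about the same as in the gas phase.

A: With SMD, acetonitrile raises the barrier by 0.7 kcal/mol; toluene raises it by 0.9 kcal/mol.

B: The two continuum models part most for toluene: SMD gives a barrier 0.8 kcal/mol higher than the conductor-like model.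

A: By charge is meant the IAO charge.

B: The labelled atoms are N8, C9, C5 and C4, the atoms of the lactam ring as drawn, and at them C5-C9 breaks, C4-N8 breaks, C5-C4 rises to a double bond and N8-C9 rises to a double bond.

A: At the transition state the labelled atoms bear 0.28 e more charge, signs aside, than at the reactant end of the path.

B: Take 100 steps computed alike whose labelled atoms bear over 0.10 e more charge, signs aside, at the transition state: acetonitrile in the conductor-like model lowers the barrier in 64 of them, leaves it about the same in 20 and raises it in 16; this step is among the 20 with about the same barrier; in SMD acetonitrile raises this step's barrier.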